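What could the forecaster see of this step? Structures and the bonds that change, with the level and the medium named, and not one number of the calculation. The step as drawn runs `COC(=O)C[N+:5](=[CH2:3])[O-:7].CO[CH:6]=[CH2:8]>>COC(=O)C[N:5]1[CH2:3][C@@H:6](OC)[CH2:8][O:7]1`. As drawn, from left to right, this step is a 1,3-dipolar cycloaddition of a nitrone to an alkene. Partner A is `[CH2:3]=[N+:5]([O-:7])CC(=O)OC`, which bears C3, N5 and O7, and partner B is `[CH2:8]=[CH:6]OC`, which bears C6 and C8.

The drawing can be read a little further. C3 is a bare methylene end joined to N5, and N5 also bears O7 and the methylene that carries the ester group. In partner B the methoxy group stands on C6, and C8 is the methylene end. C3-C6 and O7-C8 are the new bonds, and they close a five-membered ring of N5, C3, C6, C8 and O7. The drawing gives neither a length nor an energy. Three things have to be known: how long the new bonds are at the transition state, where that transition state stands on the path, and how high the barrier is.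

From the structures the forecaster reasoned that the methoxy group would push density onto C8. It reasoned that C6 would then prefer to bond to the dipole's oxygen. The forecaster judged that the drawn pairing of C3 with C6 and O7 with C8 inverted the natural match. It expected a barrier above that of a well-matched addition of this kind. The forecaster reasoned that neither new bond would be strongly favoured in such a pairing, and that the transition state should be rather synchronous. It concluded that each bond should sit at a length typical of an addition neither early nor late, and that the transition state would stand central on the path.

Now the test, one question at a time. How long is the carbon-carbon contact at the saddle point? The optimised structure has C3-C6 measuring 2.11 Å at the transition state. The forecast of 2.22 Å for C3-C6 came out 0.11 Å too long, which counts as a hit. On the oxygen side the same structure shows O7-C8 measuring 2.09 Å. The forecast of 2.12 Å for O7-C8 came out 0.03 Å too long, which counts as a hit. What distances do these contacts have to reach in the ring? The calculation has C3-C6 measuring 1.54 Å at the product end of the path and O7-C8 measuring 1.42 Å.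

A length by itself leaves open how much of a bond exists, so a second measure is needed. Two further quantities come in here: the charges are IAO charges and the bond orders are of Wiberg's kind, in the IAO basis, at B3LYP-D3(BJ)/def2-SVP. The saddle point carries a bond order of 0.43 for C3-C6 at the transition state and a bond order of 0.38 for O7-C8. Among the bonds already present in the reactants, the same structure holds a bond order of 1.31 for C3-N5, a bond order of 1.44 for C6-C8 and a bond order of 1.20 for N5-O7. How far has the step come at this point? C3-C6 stands at 45% of its change in bond order, and O7-C8 stands at 40% of its change in bond order. On average the two forming bonds stand at 42% of their change in bond order. As to the place of the saddle point on the path, the blind forecast that the transition state would be central holds: the transition state is central. Along the path the bonds change in one stage.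

Has charge passed between the partners at this point? Partner A has taken up 0.06 e of charge at the transition state, and partner B has given up 0.06 e of charge at the transition state. Where do the frontier orbitals of the separate partners lie? For the first molecule the calculation has the HOMO of partner A at -6.1 eV at B3LYP-D3(BJ)/def2-SVP and the LUMO of partner A at -0.7 eV at B3LYP-D3(BJ)/def2-SVP. For the second it has the HOMO of partner B at -6.3 eV at B3LYP-D3(BJ)/def2-SVP and the LUMO of partner B at 0.9 eV at B3LYP-D3(BJ)/def2-SVP. Which pairing of these orbitals has the narrower gap? The gap from the HOMO of partner A to the LUMO of partner B at B3LYP-D3(BJ)/def2-SVP, 7.0 eV, is larger than the gap from the HOMO of partner B to the LUMO of partner A at B3LYP-D3(BJ)/def2-SVP, 5.6 eV.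

What remains is the energy. What follows is electronic energy at ωB97M-V/def2-TZVP on geometries from B3LYP-D3(BJ)/def2-SVP in the gas phase, with each barrier counted from the separated molecules, wherever nothing else is named. The path computed for this step runs through the exo saddle point, though the endo one is lower in energy. What does the whole step deliver? Here the answer is a -32.9 kcal/mol reaction energy in electronic energy between the separate, relaxed molecules of the two sides at ωB97M-V/def2-TZVP//B3LYP-D3(BJ)/def2-SVP in the gas phase. How does the climb divide between the partners and their contact? In the calculation, the 19.2 kcal/mol of electronic energy to distort partner A, the 10.3 kcal/mol of electronic energy to distort partner B and the electronic interaction energy of -17.4 kcal/mol between them add up to the barrier of 12.1 kcal/mol in electronic energy above the separated molecules at B3LYP-D3(BJ)/def2-SVP in the gas phase. That leaves the question of the height itself, and the step faces a 17.9 kcal/mol barrier in electronic energy above the separated molecules at ωB97M-V/def2-TZVP//B3LYP-D3(BJ)/def2-SVP in the gas phase. The blind forecast of 16.5 kcal/mol for the barrier in electronic energy above the separated molecules at ωB97M-V/def2-TZVP//B3LYP-D3(BJ)/def2-SVP in the gas phase came out 1.4 kcal/mol too low, which counts as a hit.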